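`CCC/[C:5](C)=[S+:3]/[O-:7].CO[C:4]#[CH:9]`

Student: When this sulfine meets the alkyne, how do the atoms join up, and how high is the climb?

Tutor: Start with the ring of five atoms in which the bonds change: C5, S3, O7, C9 and C4. The reaction, with these labels on its atoms, is `CCC/[C:5](C)=[S+:3]/[O-:7].CO[C:4]#[CH:9]>>CCC[C@@:5]1(C)[S:3][O:7][CH:9]=[C:4]1OC`. Go round that ring with me. On the left, the sulfine `CCC/[C:5](C)=[S+:3]/[O-:7]` supplies three of the atoms: C5, which carries a propyl chain and a methyl group; S3, which bears the positive formal charge; and O7, which bears the negative one. The alkyne `[CH:9]#[C:4]OC` supplies the other two: C4, which carries the methoxy group, and C9, which carries a hydrogen. Two bonds form, and each joins one partner to the other: C5-C4 closes one side of the ring, and O7-C9 closes the other. Now read the bonds that were already there. C5-S3, drawn double in the sulfine, drops to a single bond. C4-C9, drawn triple in the alkyne, stands as a double bond in the product `CCC[C@@:5]1(C)[S:3][O:7][CH:9]=[C:4]1OC`. In that product the formal charges are gone, and S3 is bonded to C5 and O7. C5 ends up with four single bonds, to the propyl chain, the methyl group, S3 and C4.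

The step drawn here, read from left to right, is a 1,3-dipolar cycloaddition of a sulfine (a thiocarbonyl oxide) to an alkyne. This sulfine has two forms, and this step starts from the one with the larger group on carbon across from the oxygen; its barrier and reaction energy count from that form alone.

To follow the path, we need a common footing for its numbers. Unless the sentence names something else, read every energy as electronic energy at B3LYP-D3(BJ)/def2-SVP in the gas phase and every barrier as measured from the complex of the two partners. Charges are IAO charges and bond orders are Wiberg bond orders in the IAO basis.

Take C5 and C4, then O7 and C9, the two pairs of atoms that the new bonds join. In the calculation, 1% of the way along the stretch of the path in which the bonds change, the electronic energy at B3LYP-D3(BJ)/def2-SVP in the gas phase lies 10.5 kcal/mol above the complex of the two partners; C5-C4 measures 2.63 Å (bond order 0.05), O7-C9 measures 2.52 Å (0.06).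

Where does the transition state lie? The transition state is reached at 38% of the stretch of the path in which the bonds change.

How high does it stand? The calculation gives a barrier of 20.2 kcal/mol in electronic energy above the complex of the two partners at B3LYP-D3(BJ)/def2-SVP in the gas phase. Beside it stands a barrier of 28.3 kcal/mol in electronic energy above the complex of the two partners at ωB97M-V/def2-TZVP//B3LYP-D3(BJ)/def2-SVP in the gas phase.

How far have the two forming bonds come at that point? At the transition state the two forming bonds stand, on average, at 31% of their change in bond order; under 40% counts as early and over 60% as late, so it is early; the per cent of the stretch measures something else, the place on the way. Along the path the bonds change in one stage.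

Now keep your eye once more on C5-C4 and O7-C9, the two bonds that close the ring. On the computed path, 96% of the way along the stretch of the path in which the bonds change, the electronic energy at B3LYP-D3(BJ)/def2-SVP in the gas phase lies 37.2 kcal/mol below the complex of the two partners; C5-C4 measures 1.63 Å (bond order 0.92), O7-C9 measures 1.49 Å (0.97).

From the point at 96% of that stretch the energy has 19.4 kcal/mol yet to fall to the minimum at the product end of the path. The step has a reaction energy that comes to -56.6 kcal/mol in electronic energy between the minima at the two ends of the path at B3LYP-D3(BJ)/def2-SVP in the gas phase. A basis as small as def2-SVP describes oxidised sulfur poorly. With the geometries unchanged, a better level, ωB97M-V/def2-TZVP, gives this step a reaction energy of -47.7 kcal/mol.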